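The forecaster thought at once of an intramolecular cycloaddition. What can be read off the drawing without any number? The reactant is `C=C/C=C/COC/C=C/Br`, with labels `Br/[CH:7]=[CH:9]/COC/[CH:6]=[CH:4]/[CH:1]=[CH2:8]`. A diene runs C8, C1, C4, C6. An alkene C7-C9 carries bromine on C7. An ether chain joins C6 to C9. In the product `Br[C@@H:7]1[CH2:8][CH:1]=[CH:4][C@@H:6]2COC[C@H:9]21` the bonds C8-C7 and C6-C9 are new bonds. A six-membered carbocycle is drawn there, fused to a five-membered ring that holds the oxygen.

How high would the climb be? The forecaster reasoned that neither partner was activated, so the orbital matching should be poor. It expected the tether to help, and it expected the trans way of closing to take part of that help back. From this the forecaster guessed a barrier on the high side for a cycloaddition.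

What of the two forming bonds? The forecaster argued that bromine on C7 would steady whatever character builds up there, so C6-C9 should be the shorter bond. It thought that the tether would also keep C6 and C9 close. C8-C7 was expected to be the longer one. Both distances should stay in the range usual for a pericyclic saddle point. The forecaster pictured the double bonds as only partly converted, and it concluded that the transition state would be central.

Now to what has to be known, one item at a time. Is there a hidden intermediate on the way? In the calculation, the path runs in one stage, and the saddle point of trans shape has a single imaginary frequency of 466i cm-1. How long is the bond at the bromine-bearing carbon? The optimised structure has C8-C7 at 2.34 Å at the transition state. The forecast of 2.32 Å for C8-C7 is 0.02 Å shorter than the calculated value and counts as a hit. And the bond next to the tether? Here the geometry shows C6-C9 at 2.18 Å. For this second distance, the forecast of 2.22 Å for C6-C9 is 0.04 Å longer than the calculated value and counts as a hit.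

A length alone does not say how much bonding is present, and that needs a definition: by bond order is meant the Wiberg bond order in the IAO basis, by charge the IAO charge, at B3LYP-D3(BJ)/def2-SVP. On that scale the bond order of C8-C7 at the transition state, 0.33, and that of C6-C9, 0.34, are about the same. Along the carbon frame one finds C1-C4 with a bond order of 1.36 at the transition state, beside C8-C1 with a bond order of 1.55 and C4-C6 with a bond order of 1.48. The alkene appears as C7-C9 with a bond order of 1.52. How far along is all this, set against the whole change? The computed answer is that the two forming bonds have made 34% of their change in bond order on average. As to where the saddle point lies on the path, the blind forecast that the transition state would be central does not hold: the saddle point is early.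

Which convention do the energies use? It has to be fixed beforehand: what follows is enthalpy at M06-2X/def2-TZVP on geometries from B3LYP-D3(BJ)/def2-SVP in the gas phase wherever nothing else is named, with each barrier counted from the reactant at its lowest located minimum. Where does the reaction end in energy? The products side gives a reaction energy in enthalpy between the separate, relaxed molecules of the two sides at M06-2X/def2-TZVP//B3LYP-D3(BJ)/def2-SVP in the gas phase that comes to -33.0 kcal/mol. Does a surrounding medium touch the climb? In the polar case, going from the gas phase to the SMD (solvation model based on density) continuum model of acetonitrile at B3LYP-D3(BJ)/def2-SVP, in electronic energy, moves the barrier, counted from the reactant at its lowest located minimum, by 0.9 kcal/mol, which counts as about the same. Does the choice of functional touch it? One alternative yields a 24.5 kcal/mol barrier in enthalpy above the reactant at its lowest located minimum at PBE0-D3(BJ)/def2-TZVP//B3LYP-D3(BJ)/def2-SVP in the gas phase. The value to be judged is a 29.5 kcal/mol barrier in enthalpy above the reactant at its lowest located minimum at M06-2X/def2-TZVP//B3LYP-D3(BJ)/def2-SVP in the gas phase. The blind forecast of 25.0 kcal/mol for the barrier in enthalpy above the reactant at its lowest located minimum at M06-2X/def2-TZVP//B3LYP-D3(BJ)/def2-SVP in the gas phase lies 4.5 kcal/mol under the calculated value.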